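`[Pd+:2]([c:4]1c2c(n(c1CNC(=O)C)Cc1ccccc1)cccc2OC)(<-[P:1](C(C)(C)C)(C(C)(C)C)C(C)(C)C)<-[OH:3][B-:5]1(OCCO1)[c:6]1ccc(cc1)F`

I begin with the two aryl groups. An indole sits on Pd2 through C4. Its nitrogen carries a benzyl group, the carbon beside C4 carries an acetamidomethyl arm, and its benzo ring carries a methoxy group. A fluorophenyl ring sits on B5 through C6, with fluorine at the far end of that ring. Here is the step.

`[Pd+:2]([c:4]1c2c(n(c1CNC(=O)C)Cc1ccccc1)cccc2OC)(<-[P:1](C(C)(C)C)(C(C)(C)C)C(C)(C)C)<-[OH:3][B-:5]1(OCCO1)[c:6]1ccc(cc1)F>>[Pd:2](<-[OH:3][B:5]1OCCO1)([c:4]1c(CNC(=O)C)n(Cc2ccccc2)c2cccc(OC)c21)([c:6]1ccc(cc1)F)<-[P:1](C(C)(C)C)(C(C)(C)C)C(C)(C)C`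

What happens here is the transmetalation of an aryl boronate to palladium. I take the shapes and the energies from a single calculation. Both geometries and energies come from OrbMol v2, a neural network potential. Now I read the atoms one by one. Pd2 carries tri-tert-butylphosphine through P1. O3 carries a hydrogen and links Pd2 to B5. B5 also sits in a ring with two oxygens and an ethylene bridge. The drawing puts a positive charge on Pd2 and a negative charge on B5, and the final drawing carries neither. The group that moves is the fluorophenyl ring. The bond Pd2-C6 is completed, and C6-B5 is lost.

I have some questions. How far has C6 travelled at the top of the barrier? What stands opposite what there? Does O3 keep its place on Pd2? What happens at B5? What does the step cost?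

I take the shape first. The drawing leaves it out, but C6 bridges B5 and Pd2 from the start. In the starting form Pd2-C6 is 2.36 Å, at the top of the barrier 2.15 Å, in the final form 2.03 Å. In the starting form C6-B5 is 1.64 Å, at the top of the barrier 1.95 Å. At the top of the barrier C6 stands opposite P1, and O3 opposite C4. The angle P1-Pd2-C6 moves from 178° at the top of the barrier to 174° in the final form. Pd2-O3 is 2.16 Å in the starting form and 2.20 Å at the top of the barrier. Pd2-P1 moves from 2.36 Å through 2.40 Å at the top of the barrier to 2.48 Å. I turn to B5. The total of the angles between the oxygens at B5 goes from 326° in the starting form to 340° at the top of the barrier and to 360° in the final form. At the top of the barrier B5-O3 is 1.46 Å; it is 1.55 Å in the starting form and 1.39 Å in the final form.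

The potential approximates ωB97M-V/def2-TZVPD. I come to the energies now. The zero is the first minimum, with gas-phase electronic energy. I read a barrier of 6.2 kcal/mol for this step. The barrier is that of a single initial conformer. Counted from the start, the final form is 5.7 kcal/mol lower. I also write down 11.9 kcal/mol for the reverse step. No further arrangement of the groups round palladium was computed.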